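Which bonds have to break, and which others change their drawn order, in the step `COC[C:1]1=[CH:9][CH2:2][N:3]=[N:7][C@H:5]1C>>COC/[C:1]([CH:9]=[CH2:2])=[CH:5]/C.[N:3]#[N:7]`?

The step drawn here, read from left to right, is a retro-Diels-Alder loss of dinitrogen from a 3,6-dihydropyridazine to a diene.

C2-N3 and C5-N7 are the two bonds that break, and no two atoms that stand apart in the reactant become bonded. N7-N3 rises from the double bond of the ring to the triple bond of the dinitrogen product. C2-C9 rises to a double bond, C1-C5 rises to a double bond, and C9-C1 drops to a single bond. The reactant is a six-membered ring of four carbons and two nitrogens. C2 is a methylene carbon attached to N3. C5 is attached to N7, carries a methyl group and one hydrogen, and is a stereocentre as drawn. C9 bears one hydrogen, and C1 bears the methoxymethyl group. In the diene, C2 is the terminal methylene carbon, C1 is an inner carbon of the chain, and C5 is the other end, with its methyl group. The C1-C5 double bond is drawn with a defined geometry.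

As its zero a barrier has the reactant at its lowest located minimum; the structures are the gas-phase ones throughout, and a solvent model is laid on them in single-point calculations; one level serves throughout, B3LYP-D3(BJ)/def2-SVP, and the energies are electronic. From the gas phase to a conductor-like polarizable continuum model of toluene this step's barrier goes from 13.2 kcal/mol to 14.3 kcal/mol, a shift of +1.1 kcal/mol with the change of medium. Taking the 345 counted steps of the class together, the median of the shifts is +1.0 kcal/mol, and +0.5 kcal/mol to +1.2 kcal/mol is the span of eight in ten; this step, itself counted, lies within that span. As for a further step of this class, the barrier in the conductor-like model of toluene is estimated as the one in the gas phase plus 1.0 kcal/mol, in most cases within 0.5 kcal/mol, the span's greatest distance from the median; the margin is on the shift alone, not on how true the continuum model is. Worked through for this step, 13.2 kcal/mol plus 1.0 kcal/mol equals 14.2 kcal/mol; in the conductor-like model of toluene the calculation finds 14.3 kcal/mol; the two lie 0.1 kcal/mol apart, inside the margin; with nothing added the gap would be 1.1 kcal/mol.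

How often such an estimate holds was counted on some computed cases of the class; for further cases it may hold less often.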